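How far does the barrier of this ring-opening hydrogen shift depend on the kind of calculation, and what should I allow for on a next step of the same sort?

Start from the groups drawn on the reacting atoms in `C[C:8]1([CH:5]=[CH2:1])N[C:6]1(N)[CH2:4]N>>C/[C:8](N/[C:6](N)=[CH:4]\N)=[CH:5]/[CH3:1]`.

A carbon-hydrogen bond forms, a carbon-carbon bond breaks, a carbon-hydrogen bond breaks, two carbon-carbon single bonds become double bonds and a carbon-carbon double bond becomes a single bond: this step and the other members of its class, steps that start from one molecule, taken from two public data sets and computed anew, share this pattern of bonds.

Of a structure only the changing bonds, and which of them have an atom in common, decide on membership; 10 non-hydrogen atoms is the largest member's size.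

The reactant is a three-membered ring made of C8, C6 and a nitrogen that bears one hydrogen. C8 carries a methyl group and a vinyl group, with C5 as the inner carbon of the vinyl group and C1 as its methylene end. C6 carries an amino group and the side-chain carbon C4, a methylene carbon with an amino group of its own; H4 is one of the two hydrogens on C4. The ring bond C6-C8 breaks, and the three-membered ring opens. C4-H4 breaks and C1-H4 forms, carrying H4 from the side chain to the vinyl end. C6-C4 rises to a double bond, C8-C5 rises to a double bond, and C1-C5 drops to a single bond. At the saddle point, C1, C5, C8, C6, C4 and H4 form a ring of six atoms. The product is an open chain with a nitrogen between two new double bonds: C1 is now a methyl group on C5, and C4 bears one hydrogen and its amino group.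

Counted from the minimum at the reactant end of the path: electronic energies, gas phase, geometries from B3LYP-D3(BJ)/def2-SVP throughout.

This step's barrier is 29.2 kcal/mol at B3LYP/def2-SVP and 27.8 kcal/mol at B3LYP-D3(BJ)/def2-SVP: it moves by -1.4 kcal/mol.

Among the 50 steps of its class computed alike the median move is -1.0 kcal/mol; between -1.5 kcal/mol and -0.2 kcal/mol lie eight of ten: this step lies inside that span.

Take the barrier at B3LYP/def2-SVP of a next step computed alike and add the median of its class; the barrier at B3LYP-D3(BJ)/def2-SVP should lie within 0.8 kcal/mol of that: of the steps counted, eight of ten or more bear that out.

Left as it stands, this step's 29.2 kcal/mol at B3LYP/def2-SVP lies 1.4 kcal/mol from its barrier at B3LYP-D3(BJ)/def2-SVP; adding the median gives 28.2 kcal/mol and leaves 0.4 kcal/mol: within the allowance.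

This step is itself among the 50 steps counted. This step's barrier is better taken from ωB97M-V/def2-TZVP, which on the same geometries gives 39.1 kcal/mol.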